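Start with what the forecaster could see: the two structures, the bonds that change, the level of theory, the medium and what was asked. What it could not see was any number from the calculation. You sit in the same seat now, with the drawing in front of you. Here is the reaction as drawn: `CC[S@@:7](=O)C(F)F.Clc1ccc([C:6](=[O:9])[O:3][OH:2])cc1>>CC[S@@:7](=O)(C(F)F)=[O:2].Clc1ccc([C:6]([OH:9])=[O:3])cc1`.

As drawn, from left to right, this step is an oxidation of a sulfoxide to a sulfone by a peracid.

Partner A is `CC[S@@:7](=O)C(F)F`, which bears S7, and partner B is `[O:9]=[C:6]([O:3][OH:2])c1ccc(Cl)cc1`, which bears O2, O3, H2, C6 and O9.

What can you read off the drawing? S7 carries an ethyl group, a difluoromethyl group and one oxygen. On the other side, O2 is the end of the peroxide chain and bears H2, O3 sits on the carbonyl carbon C6, and O9 is the carbonyl oxygen. A chlorine stands para to C6 on the ring. Comparing the two sides, you see that two bonds form and two break: S7-O2 and H2-O9 form, while O2-H2 and O2-O3 break. Across the carboxyl unit, O3-C6 rises to a double bond and C6-O9 drops to a single bond.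

What did the forecaster make of this? The forecaster pictured S7 attacking O2 in a displacement at oxygen. It reasoned that the sulfur should be a poor nucleophile because it was already oxidized once and carried the difluoromethyl group. The forecaster thought the chlorine should activate the peracid somewhat by stabilizing the departing carboxylate. It assumed that the contact between H2 and O9 would organize the transition state. The forecaster concluded that the barrier should exceed that of a simple alkyl sulfide oxidation.

For the geometry, the forecaster expected O2-O3 to be substantially stretched at the transition state. It expected O2-H2 to stay close to a normal hydroxyl bond. It reasoned that the proton would complete its move to O9 only past the saddle point. It expected S7-O2 to be still long. The forecaster concluded that the transition state would sit midway along the path.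

Now the calculation, and a word on its terms: what follows is enthalpy at ωB97M-V/def2-TZVP on geometries from B3LYP-D3(BJ)/def2-SVP in the gas phase wherever nothing else is named, with each barrier counted from the complex of the two partners.

How high is the climb? The computed value is a 23.5 kcal/mol barrier in enthalpy above the complex of the two partners at ωB97M-V/def2-TZVP//B3LYP-D3(BJ)/def2-SVP in the gas phase. The blind forecast of 24.0 kcal/mol for the barrier in enthalpy above the complex of the two partners at ωB97M-V/def2-TZVP//B3LYP-D3(BJ)/def2-SVP in the gas phase lies 0.5 kcal/mol over the calculated value and counts as a hit.

And the far end of the path? There the calculation places a -74.0 kcal/mol reaction energy in enthalpy between the minima at the two ends of the path at ωB97M-V/def2-TZVP//B3LYP-D3(BJ)/def2-SVP in the gas phase.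

What kind of point is the saddle? The optimised structure has a single imaginary frequency of 371i cm-1. What moves in that mode? Of the stretching of the four forming and breaking bonds in the imaginary mode, O2-O3 makes up 51%. For the new bond at sulfur, of the stretching of the four forming and breaking bonds in the imaginary mode, S7-O2 makes up 44%.

Turn to the peroxide link. The path opens with an O2-O3 distance of 1.42 Å at the reactant end of the path, and the saddle point has an O2-O3 distance of 1.80 Å at the transition state. The forecast of 1.85 Å for O2-O3 is 0.05 Å longer than the calculated value and counts as a hit.

What about the bond that ties the proton to its oxygen? The same two points show an O2-H2 distance of 0.99 Å at the reactant end of the path and an O2-H2 distance of 1.01 Å at the transition state. The forecast of 1.03 Å for O2-H2 is 0.02 Å longer than the calculated value and counts as a hit.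

Where do the two new bonds stand at that moment? The saddle point has an S7-O2 distance of 2.08 Å and an H2-O9 distance of 1.63 Å. For comparison, the finished molecules have an S7-O2 distance of 1.48 Å at the product end of the path and an H2-O9 distance of 0.99 Å.

You also want a measure of bonding, beyond distance. For that, note that by bond order is meant the Wiberg bond order in the IAO basis, by charge the IAO charge, at B3LYP-D3(BJ)/def2-SVP. The saddle point then shows S7-O2 with a bond order of 0.36 at the transition state and H2-O9 with a bond order of 0.15. Of the two breaking bonds, the bond order of O2-H2 at the transition state, 0.71, is larger than that of O2-O3, 0.51. Across the carboxyl unit stand O3-C6 with a bond order of 1.29 at the transition state and C6-O9 with a bond order of 1.56.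

Which way does electron density travel between the partners? Look at the frontier orbitals: the gap from the HOMO of partner A to the LUMO of partner B at B3LYP-D3(BJ)/def2-SVP, 4.5 eV, is smaller than the gap from the HOMO of partner B to the LUMO of partner A at B3LYP-D3(BJ)/def2-SVP, 7.4 eV. Now count the charge itself. Partner A has given up 0.41 e of charge at the transition state, and partner B has taken up 0.41 e of charge at the transition state. On the sulfur, the calculation has a charge of 1.00 e on S7 at the reactant end of the path and a charge of 1.23 e on S7 at the transition state. The departing oxygen shows a charge of -0.15 e on O3 at the reactant end of the path and a charge of -0.33 e on O3 at the transition state.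

How far has each bond come at the saddle point? Take the two bonds at the heavy atoms: O2-O3 stands at 48% of its change in bond order, and S7-O2 stands at 32% of its change in bond order. As for the two bonds at the proton, H2-O9 stands at 12% of its change in bond order, and O2-H2 stands at 8% of its change in bond order. On average the four forming and breaking bonds stand at 25% of their change in bond order. The blind forecast that the transition state would be central does not hold: the transition state is early.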